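In `CC(=O)[C:9]#[N+:5][O-:8].CN(C)C(=O)[C:3]#[CH:4]>>CC(=O)[c:9]1[n:5][o:8][c:3](C(=O)N(C)C)[cH:4]1`, which bonds have to be made and broken among C9-C4, O8-C3, N5-O8, C9-N5 and C4-C3, and what barrier does the step carry? The step drawn here, read from left to right, is a 1,3-dipolar cycloaddition of a nitrile oxide to an alkyne.

The answer starts from the two molecules. In `CC(=O)[C:9]#[N+:5][O-:8]`, C9 is triple-bonded to N5, which carries a formal positive charge and is single-bonded to O8, which carries a formal negative charge. The remaining substituent on C9 is an acetyl group, joined through its carbonyl carbon. In `[CH:4]#[C:3]C(=O)N(C)C`, C3 and C4 are joined by a triple bond. C3 bears the dimethylamide group, joined through the amide carbonyl carbon, and C4 bears a hydrogen.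

Two bonds form: C9-C4 and O8-C3. As drawn, the carbon end of the nitrile oxide bonds to the hydrogen-bearing alkyne carbon, and its oxygen end bonds to the alkyne carbon that holds the dimethylamide group. No bond breaks as drawn. C9-N5 drops to a double bond, and C4-C3 drops to a double bond. N5-O8 is drawn as a single bond on each side of the arrow. At the saddle point, the reacting atoms C9, N5, O8, C3 and C4 form a ring of five atoms.

What is new in the product, `CC(=O)[c:9]1[cH:4][c:3](C(=O)N(C)C)[o:8][n:5]1`, is an isoxazole ring closed by the two new bonds, and the formal charges are gone. C9 now bears the acetyl group, C3 the dimethylamide group and C4 its hydrogen.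

Gas phase, electronic energies, barriers from the separated molecules; the geometries come from B3LYP-D3(BJ)/def2-SVP. The barrier of this step: 10.4 kcal/mol at M06-2X/def2-TZVP; 8.6 kcal/mol at ωB97M-V/def2-TZVP; the move, -1.8 kcal/mol. For that change the class's median is -2.9 kcal/mol over 111 steps computed alike; eight of ten lie between -3.8 kcal/mol and -1.5 kcal/mol; this step lies inside that span. What to allow for on a next step of this class computed alike: 1.4 kcal/mol around the barrier at M06-2X/def2-TZVP with the class's median added, as in eight of ten or more of these steps. For this step the sum is 7.5 kcal/mol and the barrier at ωB97M-V/def2-TZVP 8.6 kcal/mol: 1.1 kcal/mol apart, within the allowance; taken as it is, the barrier at M06-2X/def2-TZVP misses that at ωB97M-V/def2-TZVP by 1.8 kcal/mol; this step is itself among the 111 steps counted.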